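Read the drawing before anything else: `Cc1nn(-c2ccc(Cl)cc2)c2[c:2]1[CH:4]CC=C(C(=O)O)N2.COC(=O)[CH:5]=[CH2:9]>>COC(=O)[CH:5][CH2:9][C@H:4]1CC=C(C(=O)O)Nc2n(-c3ccc(Cl)cc3)nc(C)[c:2]21`. In the substrate the unpaired electron sits on C4, a ring carbon with one hydrogen, a methylene neighbour on one side and C2 of the pyrazole ring on the other. The pyrazole carbon next to C2 carries the methyl group. The carboxylic acid and the chlorophenyl group are attached several bonds from C4. In the methyl acrylate, C5 carries the ester group and one hydrogen, while C9 is the methylene end of the alkene.

C4-C9 is the new bond, and C9-C5 drops to a single bond, which puts the unpaired electron on C5 beside the ester group in the product. No bond breaks as drawn. As drawn, the step is an addition of a carbon radical to an alkene that bears an acceptor group.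

How long is the new bond at the transition state? Has C9-C5 stretched there, and by how much? And what of C2-C4, the link between the radical carbon and the pyrazole ring, which the drawing shows as single on both sides?

The calculation has C4-C9 measuring 2.20 Å at the transition state, against C4-C9 measuring 1.56 Å at the product end of the path. For the alkene bond the three pictures give C9-C5 measuring 1.32 Å at the reactant end of the path, C9-C5 measuring 1.36 Å at the transition state and C9-C5 measuring 1.48 Å at the product end of the path. For the link to the ring they give C2-C4 measuring 1.40 Å at the reactant end of the path, C2-C4 measuring 1.42 Å at the transition state and C2-C4 measuring 1.49 Å at the product end of the path.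

Now the energy: how high is the barrier, and how does the step finish? For the energies, all is gas phase and free energy (298 K, 1 atm, low modes after Grimme), with the complex of the two partners as the zero, save where noted. The source of geometries and energies is the neural network potential OrbMol v2. The step faces a barrier that comes to 8.5 kcal/mol. Across the whole step there is a reaction energy that comes to -9.8 kcal/mol between the minima at the two ends of the path. Only one starting conformer was followed. The potential was fitted to reproduce ωB97M-V/def2-TZVPD.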